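The first partner, `C[CH:5]=[N+:1]=[N-:2]`, is a chain of three reacting atoms: C5, N1 and N2. C5 carries a methyl group and one hydrogen and is drawn with a double bond to N1. N1 bears the formal positive charge, and the terminal N2 bears the formal negative charge. The second partner, `CC(=O)[C:4]#[CH:7]`, is an alkyne. Its inner carbon C4 is bonded to the carbonyl carbon of an acetyl group, and its outer carbon C7 holds only a hydrogen.

The product `CC(=O)[C:4]1=[CH:7][N:2]=[N:1][C@H:5]1C` shows which end meets which. The methyl-bearing C5 is joined to the acetyl-bearing C4, so C5-C4 forms. The terminal nitrogen is joined to the terminal alkyne carbon, so N2-C7 forms. These two new bonds close a ring of five atoms, in which C5 has become a stereocentre with four single bonds.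

The older bonds are redrawn as well. C5-N1 drops to a single bond. C4-C7, a triple bond in the alkyne, is drawn as a double bond in the ring.

Several things are open once the drawing has been read. How high is the climb? Where on the path does its top lie? What do the two new bonds look like on the way up, and what at the product end?

Two conventions come ahead of any number. On the energies, what follows is electronic energy at B3LYP-D3(BJ)/def2-SVP in the gas phase wherever nothing else is named, with each barrier counted from the complex of the two partners. On the bonds, the bond orders are of Wiberg's kind, in the IAO basis.

The place to start looking is on the reactant side of the path, at the two gaps that have to close, one between carbon and carbon and one between nitrogen and carbon. The calculation finds that at 24% of the stretch of the path in which the bonds change the electronic energy at B3LYP-D3(BJ)/def2-SVP in the gas phase is 11.2 kcal/mol above the complex of the two partners, with C5-C4 at 2.43 Å (bond order 0.17), N2-C7 at 2.30 Å (0.21).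

Where is the top of the climb? On the scale of the path, the transition state lies at 33% of the stretch of the path in which the bonds change. As for its character, judged by how far the bond changes have come, the transition state is early.

Has one of the two new bonds come further than the other at that top? According to the computed bond orders, at the transition state, N2-C7 and C5-C4 are about equally far along.

How high is that top? The saddle point stands as a 12.1 kcal/mol barrier in electronic energy above the complex of the two partners at B3LYP-D3(BJ)/def2-SVP in the gas phase. A second energy on the same geometry comes out as a 13.6 kcal/mol barrier in electronic energy above the complex of the two partners at ωB97M-V/def2-TZVP//B3LYP-D3(BJ)/def2-SVP in the gas phase.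

Does the ring close in a single sweep, or is there a pause on the way? The answer of the calculation is that along the path the bonds change in one stage.

How is that change spread for each new bond? For the carbon-carbon contact, C5-C4 reaches half of its change at 51% of the stretch of the path in which the bonds change. For the nitrogen-carbon contact, N2-C7 reaches half of its change at 54% of that stretch.

What remains is the product end, where the thing to look at is again the pair of distances across the closing ring, and the energy that goes with them. There, at 97% of the stretch of the path in which the bonds change the electronic energy at B3LYP-D3(BJ)/def2-SVP in the gas phase is 41.3 kcal/mol below the complex of the two partners, with C5-C4 at 1.56 Å (bond order 0.96), N2-C7 at 1.54 Å (1.02).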